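Student: Here is the step, `C[N:2]([Cl:8])[B-:3]1([c:1]2ccc(F)cc2)OCCO1>>C[N:2]([B:3]1OCCO1)[c:1]1ccc(F)cc1.[Cl-:8]`. How high is its barrier, and what does its transition state look like?

Tutor: On seeing these structures the forecaster thought that the formal negative charge on B3 would drive the whole step. Let us first look at what it had in front of it.

As drawn, from left to right, this step is a shift of carbon from boron to nitrogen with loss of chloride.

In the reactant, B3 carries four groups: C1 of the fluorinated benzene ring, N2, and the two oxygens of a five-membered ring. N2 carries a methyl group and Cl8 besides. Three bonds change: C1-N2 forms, C1-B3 breaks and N2-Cl8 breaks. On the product side, B3 has three neighbours and chloride stands alone.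

Now follow the forecaster's reasoning. The forecaster pictured C1 as a nucleophile that would attack N2 from the back side of the departing chloride. It reasoned that chloride should be a good leaving group and that a polar ether medium should stabilise its departure. It thought that the aryl group should migrate well because its pi system could bridge boron and nitrogen. It judged that the methyl group on N2 would be small enough to pose no obstacle. It expected the ring on B3 to accept three-coordinate boron readily as the charge left. The forecaster concluded that the step should be fairly easy.

The same reasoning reached the geometry. The forecaster expected C1-B3 to be appreciably stretched and still far from broken. It expected N2-Cl8 to be elongated well beyond its normal length because chloride loss would lead the process. The forecaster reasoned that bond breaking and bond forming would have come about equally far, and it concluded that the transition state should be central.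

With those expectations in mind, we can open the calculation. One convention comes before any energy: what follows is electronic energy at M06-2X/def2-TZVP on geometries from B3LYP-D3(BJ)/ma-def2-SVP (with p functions on hydrogen) in a conductor-like polarizable continuum model of tetrahydrofuran, with each barrier counted from the minimum at the reactant end of the path, wherever nothing else is named; the geometries were optimised in that medium too.

Start with the climb, since that was your first question. The barrier in electronic energy above the minimum at the reactant end of the path in a conductor-like polarizable continuum model of tetrahydrofuran, always with the saddle point and the minima on both sides as optimised at B3LYP-D3(BJ)/ma-def2-SVP (with p functions on hydrogen), comes to 11.2 kcal/mol at B3LYP-D3(BJ)/ma-def2-SVP (with p functions on hydrogen), 13.8 kcal/mol at B3LYP-D3(BJ)/def2-TZVP, 17.6 kcal/mol at PBE0-D3(BJ)/def2-TZVP, 19.6 kcal/mol at ωB97X-D/def2-TZVP and 22.0 kcal/mol at M06-2X/def2-TZVP. The blind forecast of 14.0 kcal/mol for the barrier in electronic energy above the minimum at the reactant end of the path at M06-2X/def2-TZVP//B3LYP-D3(BJ)/ma-def2-SVP (with p functions on hydrogen) in a conductor-like polarizable continuum model of tetrahydrofuran lies 8.0 kcal/mol under the calculated value.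

One further number concerns the surroundings: the barrier, counted from the reactant at its lowest located minimum, falls by 6.2 kcal/mol on the way from the gas phase into a conductor-like polarizable continuum model of tetrahydrofuran, at B3LYP-D3(BJ)/ma-def2-SVP (with p functions on hydrogen), both on the geometries optimised in a conductor-like polarizable continuum model of tetrahydrofuran, in electronic energy. Across the whole step, the calculation gives a reaction energy of -66.6 kcal/mol in electronic energy between the minima at the two ends of the path at M06-2X/def2-TZVP//B3LYP-D3(BJ)/ma-def2-SVP (with p functions on hydrogen) in a conductor-like polarizable continuum model of tetrahydrofuran.

Your second question was about the transition state, so take the three bonds one at a time. The bond to boron has C1-B3 at 1.64 Å at the reactant end of the path and then C1-B3 at 1.73 Å at the transition state. The forecast of 1.92 Å for C1-B3 is 0.19 Å longer than the calculated value.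

Next comes the bond to chlorine, where the optimised structures have N2-Cl8 at 1.82 Å at the reactant end of the path and then N2-Cl8 at 2.41 Å at the transition state. The forecast of 2.35 Å for N2-Cl8 is 0.06 Å shorter than the calculated value and counts as a hit.

The third bond is the forming one, with C1-N2 at 2.17 Å and then C1-N2 at 1.41 Å at the product end of the path.

Lengths are one view of these bonds, and electron counts give another. Charges are IAO charges and bond orders are Wiberg bond orders in the IAO basis, at B3LYP-D3(BJ)/ma-def2-SVP (with p functions on hydrogen). At the saddle of the path, the calculation has a bond order of 0.27 for C1-N2 at the transition state, a bond order of 0.63 for C1-B3 and a bond order of 0.37 for N2-Cl8. The bond order of C1-B3 at the transition state, 0.63, is larger than that of N2-Cl8, 0.37.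

The atoms at the two ends of the departing bond tell their part too. The chlorine has -0.13 e on Cl8 at the reactant end of the path and then -0.65 e on Cl8 at the transition state. The nitrogen has -0.35 e on N2 at the reactant end of the path and then -0.21 e on N2 at the transition state.

Now we can ask how the changes are arranged along the path. The path runs in one stage. Along the path C1-N2 lags behind N2-Cl8, and along the path C1-B3 and C1-N2 change together.

To see how far each bond has come, compare it with its end point. C1-N2 has covered 24% of the way to its product bond order at the transition state, and C1-B3 has covered 26% of the way to its product bond order. N2-Cl8 has covered 59% of the way to its product bond order. At the transition state, N2-Cl8 is further along than C1-N2, and at the transition state, N2-Cl8 is further along than C1-B3. The three forming and breaking bonds have made 36% of their change in bond order on average at the transition state.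

That leaves the overall look of the transition state. The blind forecast that the transition state would be central does not hold: the transition state is early.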